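Take `[C-:7]#[O+:9].[H]/N=[C:10](/C)[N:12](C)C>>[H]/N=[C:10](/C)[C:7](=[O:9])[N:12](C)C`, the first reaction of this discussion. C7 is the carbon of carbon monoxide and O9 is its oxygen; as drawn, the two are joined by a triple bond, with a formal negative charge on C7 and a formal positive charge on O9. C10 is the carbon of an amidine: it carries a methyl group, a double bond to a nitrogen that bears one hydrogen, and a single bond to N12. N12 is the amino nitrogen of that amidine and bears two methyl groups.

Across the arrow, these four atoms are connected differently. C7-C10 forms, N12-C7 forms, and N12-C10 breaks, all in the same step. C7-O9 is drawn as a triple bond on the left of the arrow and as a double bond on the right, and the right side carries no formal charges. Counted by neighbours, C7 starts with one, O9, and ends with three: O9, C10 and N12. C10 starts and ends with three, exchanging N12 for C7, and it keeps its methyl group and its double bond to nitrogen. N12 also keeps three neighbours, its two methyl carbons and one further carbon, which is C10 on the left and C7 on the right. What stands at the end is a dimethylamide group whose carbonyl carbon, C7, is bonded to C10. Read as a whole, the carbon of carbon monoxide has entered between C10 and N12. The one hydrogen written out in this drawing stays on its nitrogen from left to right. In the calculation, three of the four named atoms form a ring at the transition state of the first reaction, and a bond that changes lies outside it.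

Now take `O=[CH:11]O.N/[N:8]=[CH:6]\O>>N[NH:8][CH:6](O)[C:11](=O)O`, the second reaction. C11 is the carbon of formic acid; it bears a double-bonded oxygen, a hydroxyl group and the hydrogen H11. C6 is a carbon with a hydroxyl group and one hydrogen of its own, and it is doubly bonded to N8. N8 is the other end of that double bond and carries an amino group.

C6-C11 forms, N8-H11 forms, and C11-H11 breaks in the same step. C6-N8 drops to a single bond. By neighbours again, C11 starts and ends with three, exchanging H11 for C6, and it keeps both of its oxygens. C6 starts with three and ends with four: its hydroxyl group, its own hydrogen, N8 and C11. N8 starts with two and ends with three: the amino nitrogen, C6 and the former H11. What stands at the end is a carboxylic acid group on C6 and a hydrazine unit on that same carbon. Read as a whole, the carbon-hydrogen bond of formic acid has added across the carbon-nitrogen double bond, carbon to carbon and hydrogen to nitrogen. In the calculation, the reacting atoms C6, N8, H11 and C11 form a ring of four atoms at the transition state.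

Where are the two reactions alike as drawn? In each, two bonds form and one breaks, and a further multiple bond ends one order down. In each, the new carbon-carbon bond ends at a carbon that starts with a double bond to nitrogen. What travels is another matter: in the first reaction a nitrogen passes from one carbon to another, and in the second reaction a hydrogen passes from a carbon to a nitrogen. Laid beside each other, one or more of the bonds that form or break in the second reaction end at a hydrogen atom, in the first reaction none does; both start from two molecules and end as one; the two are paired because their electronic barriers lie within 5.0 kcal/mol, their heavy atoms within three, they share no molecule and are not of one class.

The drawings part in much else. Methyl groups appear in the first reaction, and hydroxyl groups in the second. The first reaction ends in an amide with an imine on the neighbouring carbon, and the second ends in a carboxylic acid with a hydroxyl group and a hydrazine unit on the neighbouring carbon. The drawings fix connectivity and formal charges, and the comparison up to here rests on those alone.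

All barriers here stand at ωB97M-V/def2-TZVP on geometries from B3LYP-D3(BJ)/def2-SVP in the gas phase; each barrier is counted from the separated molecules. A frequency calculation at B3LYP-D3(BJ)/def2-SVP gives the zero-point and thermal terms; the temperature is 298.15 K.

The first reaction's barrier in kcal/mol: electronic energy 68.7; with zero-point energy 68.5; enthalpy 67.8; free energy (harmonic, 1 atm) 78.5; free energy (low modes after Grimme, 1 M) 76.9.

For the second reaction, in kcal/mol: 65.2 in electronic energy, 64.1 with zero-point energy, 62.9 as an enthalpy, 76.7 as a free energy (harmonic, 1 atm), 75.0 as a free energy (low modes after Grimme, 1 M).

From 1 atm to 1 M both free-energy barriers fall by 1.9 kcal/mol at 298.15 K (RT ln 24.46): in each reaction two molecules become one saddle point. What is left of the last step once the standard state is set aside, about +0.2 in the first reaction and about +0.1 kcal/mol in the second, is the low modes' treatment after Grimme.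

In electronic energy the first reaction's barrier is the higher by 3.5 kcal/mol, in free energy (low modes after Grimme, 1 M) by 1.9 kcal/mol: the gap has shrunk by 1.6 kcal/mol. Zero-point energy changes the first reaction's barrier less the second's by +0.9, the step to enthalpy by +0.5, the step to free energy by -3.1 and the last step by +0.1 kcal/mol; a plus raises the first reaction's barrier against the second's. No other step moves the gap as far as the step to free energy does; that step leads in 42 of every 100 pairs of this kind (a hydrogen at the changing bonds in one reaction alone; both from two molecules to one) chosen as this one is, computed alike, in which one step leads at all; the step to free energy and zero-point energy pull against each other. Going from enthalpy to free energy (harmonic, 1 atm) moves the second reaction's barrier by +13.8 and the first reaction's by +10.7 kcal/mol: the second reaction's step is the higher by 3.1 kcal/mol. Of the first reaction's step of +10.7 kcal/mol from enthalpy to free energy (harmonic, 1 atm), translation gives +10.4, rotation +2.9, the vibrations -2.6 kcal/mol. The second reaction: translation +10.6, rotation +5.2, vibrations -2.0 kcal/mol: together the step of +13.8 kcal/mol from enthalpy to free energy (harmonic, 1 atm). The gap between the two steps comes from the motion of whole molecules (translation and rotation), 2.5 kcal/mol, and, the same way, from the vibrations, 0.6 kcal/mol; in 82 of 100 pairs of this kind in which this step leads the larger of the two differences comes from the motion of whole molecules. As in 67 of 100 pairs of this kind, the reaction with a hydrogen among the atoms whose bonds form or break has the lower zero-point step; this share is counted over all pairs of the kind, and asks only which zero-point step is the lower.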